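On the left of the reaction `COC[C@H:1](C)[OH:5].C[CH:9]=[O:8]>>COC[C:1](C)=[O:5].C[CH2:9][OH:8]`, the alcohol `COC[C@H:1](C)[OH:5]` carries its hydroxyl group on C1, and C1 also bears a methyl group, a methoxymethyl group and the hydrogen H1. These four different substituents make C1 a stereocentre, and the drawn structure specifies its configuration. The ether oxygen of the methoxymethyl group is joined to C1 through a methylene group and stands on none of the bonds that change. The second reactant, `C[CH:9]=[O:8]`, is acetaldehyde: its carbonyl carbon C9 bears a methyl group and one hydrogen, and O8 is doubly bonded to C9. As drawn, from left to right, this step is an uncatalysed transfer of two hydrogens from an alcohol to a carbonyl group.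

Two bonds form and two break, and two further bonds change their order. H1 passes from carbon to carbon: the H1-C1 bond breaks and the H1-C9 bond forms. H5 passes from oxygen to oxygen: the O5-H5 bond breaks and the H5-O8 bond forms. The C1-O5 bond rises to a double bond. The C9-O8 bond drops to a single bond. No carbon-carbon bond forms or breaks, and all four species are drawn with no formal charge. The ketone `COC[C:1](C)=[O:5]` has a new carbonyl group at C1, which is no longer a stereocentre. In `C[CH2:9][OH:8]`, ethanol, C9 now bears two hydrogens, one of them the former H1, and O8 now bears the former H5 as a new hydroxyl group.

Gas phase, electronic energies, barriers from the separated molecules; the geometries come from B3LYP-D3(BJ)/def2-SVP. The barrier of this step: 19.7 kcal/mol at B3LYP-D3(BJ)/def2-SVP; 24.5 kcal/mol at B3LYP-D3(BJ)/def2-TZVP; the move, +4.8 kcal/mol. Eight of ten of the 92 steps of its class computed alike show a move between +4.6 kcal/mol and +6.2 kcal/mol, with a median of +5.5 kcal/mol: this step lies inside that span. A next step of this class computed alike: its barrier at B3LYP-D3(BJ)/def2-SVP plus the class's median, give or take 0.9 kcal/mol, is what to expect at B3LYP-D3(BJ)/def2-TZVP: it held in eight of ten or more of these steps. This step's own sum, 25.2 kcal/mol, misses its barrier at B3LYP-D3(BJ)/def2-TZVP by 0.7 kcal/mol: within the allowance; without the median added the miss is 4.8 kcal/mol; this step is one of the 92 steps counted.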